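Start with what is drawn. `C[Se@@:7](=[O:5])[C:2]1([CH3:6])CCCCCC1>>C[Se:7][OH:5].C1CCC[C:2](=[CH2:6])CC1` I take the reactant apart atom by atom. Se7 carries a methyl group, the oxygen O5 and the ring carbon C2. Se7 and O5 are drawn with a double bond. C2 has no hydrogen: it holds Se7, the methyl carbon C6 and two ring carbons. C6 carries three hydrogens, and H6 is one of them. The ring of the reactant has seven carbons. I trace the chain now: O5 to Se7, Se7 to C2, C2 to C6, C6 to H6. O5 stands at one end of that chain and H6 at the other.

Next, the right-hand side. One product is `C[Se:7][OH:5]`, with the former H6 on O5 and with Se7 holding O5 and its methyl group. The other is `[CH2:6]=[C:2]1CCCCCC1`, with the ring intact and C2 double-bonded to C6. As drawn, from left to right, this step is a selenoxide syn elimination.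

I write down the changes and commit to them. H6-O5 forms. H6-C6 breaks. C2-Se7 breaks. C6-C2 rises to a double bond. Se7-O5 drops to a single bond.

So far I have only read the drawing. Now I walk along the path. The setting, unless another is named: electronic energy, B3LYP-D3(BJ)/def2-SVP, the gas phase, with a barrier measured from the minimum at the reactant end of the path. By bond order is meant the Wiberg bond order in the IAO basis.

I keep my eye on H6-O5, H6-C6 and C2-Se7. 1% into the stretch of the path in which the bonds change, the electronic energy at B3LYP-D3(BJ)/def2-SVP in the gas phase stands at 5.5 kcal/mol above the minimum at the reactant end of the path; H6-O5 is 2.03 Å long (bond order 0.05), H6-C6 is 1.11 Å long (0.90), C2-Se7 is 2.16 Å long (0.73).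

Where does the transition state lie? The transition state is reached at 58% of the stretch of the path in which the bonds change. How far have the bond changes come there? Judged by how far the bond changes have come at the transition state, 45% on average (under 40% early, over 60% late), the transition state is central; the per cent of the stretch says where it lies on the way, which is another measure.

How high is the top of the path? The calculation gives a barrier of 17.3 kcal/mol in electronic energy above the minimum at the reactant end of the path at B3LYP-D3(BJ)/def2-SVP in the gas phase. Beside it stands a barrier of 25.5 kcal/mol in electronic energy above the minimum at the reactant end of the path at ωB97M-V/def2-TZVP//B3LYP-D3(BJ)/def2-SVP in the gas phase.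

Do H6-C6 and H6-O5 change together, or one after the other? Along the path H6-C6 and H6-O5 change together. And how do those two stand at the transition state? H6-C6 and H6-O5 are about equally far along at the transition state.

I read the same three bonds once more. 99% into the stretch of the path in which the bonds change, the electronic energy at B3LYP-D3(BJ)/def2-SVP in the gas phase stands at 0.3 kcal/mol above the minimum at the reactant end of the path; H6-O5 is 0.99 Å long (bond order 0.79), H6-C6 is 1.90 Å long (0.07), C2-Se7 is 2.90 Å long (0.07).

Then the path goes on beyond the point at 99% of that stretch: the energy there is still 7.0 kcal/mol above the minimum at the product end of the path. For the whole step, the calculation finds a reaction energy of -6.7 kcal/mol in electronic energy between the minima at the two ends of the path at B3LYP-D3(BJ)/def2-SVP in the gas phase.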